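Three bonds have to break in `C[C@H]1[N:1]([CH2:4][CH3:6])[CH2:8]1`: C6-H6 breaks at the end of the ethyl group, C4-N1 breaks between that group and the ring nitrogen, and C8-H8 breaks at the ring methylene carbon. One bond, H6-H8, forms. In the same step C6-C4 rises to a double bond and N1-C8 rises to a double bond. What leaves is ethene, `C=C`, and dihydrogen, `[H][H]`; what stays is the three-membered ring with a carbon-nitrogen double bond, `C[C@@H]1C=N1`. The methyl-bearing carbon keeps all its bonds.

How are the reacting atoms arranged when all this happens at once? Going round from N1 to C4, C6, H6, H8, C8 and back to N1, every link is one of the bonds that change. At the saddle point the reacting atoms form a ring of six atoms.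

At which level was this saddle point located? The saddle point and the minima on both sides of it were optimised at B3LYP-D3(BJ)/def2-SVP in the gas phase. The other levels are single points on these structures.

How high is the climb, and what does the separation into three molecules cost? A convention comes ahead of the energies: barriers are counted from the minimum at the reactant end of the path; unless something else is named they are given in electronic energy, in the gas phase, at B3LYP-D3(BJ)/def2-SVP. For the climb the calculation finds a barrier in electronic energy above the minimum at the reactant end of the path at B3LYP-D3(BJ)/def2-SVP in the gas phase that comes to 87.8 kcal/mol. The products are reached with a 64.8 kcal/mol reaction energy in electronic energy between the minima at the two ends of the path at B3LYP-D3(BJ)/def2-SVP in the gas phase.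

What does the next level give, the one named alike but for the dispersion term? Here the step shows a barrier in electronic energy above the minimum at the reactant end of the path at B3LYP/def2-SVP//B3LYP-D3(BJ)/def2-SVP in the gas phase that comes to 89.3 kcal/mol. As for the shift, set against B3LYP-D3(BJ)/def2-SVP, B3LYP/def2-SVP//B3LYP-D3(BJ)/def2-SVP raises the barrier, counted from the minimum at the reactant end of the path, by 1.5 kcal/mol, both in electronic energy in the gas phase. The two ends of the path are separated by a 62.9 kcal/mol reaction energy in electronic energy between the minima at the two ends of the path at B3LYP/def2-SVP//B3LYP-D3(BJ)/def2-SVP in the gas phase.

What of the third level, which differs in both parts of its name? The computed result is a barrier in electronic energy above the minimum at the reactant end of the path at M06-2X/def2-TZVP//B3LYP-D3(BJ)/def2-SVP in the gas phase that comes to 93.2 kcal/mol. For the whole step it has a 63.1 kcal/mol reaction energy in electronic energy between the minima at the two ends of the path at M06-2X/def2-TZVP//B3LYP-D3(BJ)/def2-SVP in the gas phase. As for the shift of the barrier, set against B3LYP-D3(BJ)/def2-SVP, M06-2X/def2-TZVP//B3LYP-D3(BJ)/def2-SVP raises the barrier, counted from the minimum at the reactant end of the path, by 5.4 kcal/mol, both in electronic energy in the gas phase.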